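A: Take `C[CH2:6][O:9][CH:4]=[O:5]`. The changes, by label: H6-H4 forms; C4-H4 breaks, C6-H6 breaks, and O9-C4 breaks. One bond forms and three bonds break, all in the same step.

B: And what comes out of that?

A: Three fragments. H4 and H6 leave as `[H][H]`. C4 keeps only O5 and becomes `[C-]#[O+]`, as C4-O5 rises to a triple bond. C6 and O9 stay joined, and C6-O9 rises to a double bond, which gives `CC=O`. The whole step is `C[CH2:6][O:9][CH:4]=[O:5]>>[O+:5]#[C-:4].C[CH:6]=[O:9].[H][H]`.

B: H4 sits on the formyl carbon C4, H6 on C6, and O9 lies between these two carbons. Do the reacting atoms close a ring at the saddle point?

A: They do. At the saddle point, five of the six named atoms form a ring. O5 is bonded to C4 alone, and a bond that changes lies outside the ring.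

B: Then the question is how high the barrier is for a step that reorganises this many bonds. Where were the structures found, and how are the energies counted?

A: A word on the convention: what follows is electronic energy at B3LYP-D3(BJ)/def2-SVP in the gas phase wherever nothing else is named, with each barrier counted from the minimum at the reactant end of the path. The saddle point and the minima on both sides were optimised there, and every other level is a single point on those structures.

B: Good. What is the climb at the geometry's own level?

A: For the climb the calculation finds a barrier in electronic energy above the minimum at the reactant end of the path at B3LYP-D3(BJ)/def2-SVP in the gas phase that comes to 70.4 kcal/mol.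

B: And between the two ends of the path?

A: The products' end stands at a 38.1 kcal/mol reaction energy in electronic energy between the minima at the two ends of the path at B3LYP-D3(BJ)/def2-SVP in the gas phase.

B: Now the other levels, one name after another. What does the level give that differs only by the missing dispersion term?

A: There the step has a barrier in electronic energy above the minimum at the reactant end of the path at B3LYP/def2-SVP//B3LYP-D3(BJ)/def2-SVP in the gas phase that comes to 71.5 kcal/mol. As for the term itself, at B3LYP-D3(BJ)/def2-SVP, in electronic energy, the D3(BJ) dispersion term lowers the barrier, counted from the minimum at the reactant end of the path, by 1.1 kcal/mol. The ends of the path are separated by a 37.4 kcal/mol reaction energy in electronic energy between the minima at the two ends of the path at B3LYP/def2-SVP//B3LYP-D3(BJ)/def2-SVP in the gas phase.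

B: Next name. What stands there for the same saddle point?

A: The single points yield a barrier in electronic energy above the minimum at the reactant end of the path at M06-2X/def2-TZVP//B3LYP-D3(BJ)/def2-SVP in the gas phase that comes to 74.2 kcal/mol. Against the geometry's own level, going from B3LYP-D3(BJ)/def2-SVP to M06-2X/def2-TZVP//B3LYP-D3(BJ)/def2-SVP, in electronic energy in the gas phase, raises the barrier, counted from the minimum at the reactant end of the path, by 3.8 kcal/mol. With it comes a 33.7 kcal/mol reaction energy in electronic energy between the minima at the two ends of the path at M06-2X/def2-TZVP//B3LYP-D3(BJ)/def2-SVP in the gas phase.

B: One level is left. Which reaction energy does it give, and which barrier?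

A: Computed on the same structures is a 31.8 kcal/mol reaction energy in electronic energy between the minima at the two ends of the path at ωB97M-V/def2-TZVP//B3LYP-D3(BJ)/def2-SVP in the gas phase. The step then shows a barrier in electronic energy above the minimum at the reactant end of the path at ωB97M-V/def2-TZVP//B3LYP-D3(BJ)/def2-SVP in the gas phase that comes to 72.2 kcal/mol.

B: And the shift?

A: Here, going from B3LYP-D3(BJ)/def2-SVP to ωB97M-V/def2-TZVP//B3LYP-D3(BJ)/def2-SVP, in electronic energy in the gas phase, raises the barrier, counted from the minimum at the reactant end of the path, by 1.8 kcal/mol.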